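Note to self: start from the ring of five reacting atoms at the saddle point of this step, `C[CH2:6][CH2:2][NH:4][CH:9](N)NN>>NN[C:9](=[NH2+])[NH:4][CH2-:2].C[CH3:6]`. A carbon-hydrogen bond forms, a carbon-carbon bond breaks, a carbon-hydrogen bond breaks and a carbon-nitrogen single bond becomes a double bond: this pattern the step shares with the other members of its class, steps that start from one molecule, all from two public data sets, all recomputed at one level. The sorting looks at the changing bonds and at which of them share an atom, at nothing beyond in the molecule; the members hold up to 10 non-hydrogen atoms. That ring at the saddle point runs from C9 through H9, C6, C2 and N4 back to C9. The starting molecule, `C[CH2:6][CH2:2][NH:4][CH:9](N)NN`, is a single open-chain molecule with no formal charge. N4 carries a propyl group, attached through C2. C6 is the middle carbon of that group, bonded to C2 on one side and to a methyl group on the other. N4 is also bonded to C9, a saturated carbon bearing three nitrogens in all: N4, an amino nitrogen and the inner nitrogen of a hydrazinyl group. H9 is the one hydrogen on C9. C2-C6 breaks, C9-H9 breaks, and C6-H9 forms. C6, its methyl group and H9 make up ethane, `CC`. The other product, `[CH2-:2][NH:4][C:9](=[NH2+])NN`, has a new drawn double bond from C9 to the former amino nitrogen, which now bears a positive formal charge. C2 is now a methylene end with a negative formal charge. In this class one molecule passes through the saddle point; level, geometries and harmonic frequencies: B3LYP-D3(BJ)/def2-SVP, gas phase; both barriers count from the minimum at the reactant end of the path. The zero-point energy is the vibrational energy left at absolute zero; the saddle point's share less the starting point's is added to the electronic barrier. With zero-point energy the barrier of this step reads 74.6 kcal/mol, in electronic energy 80.7 kcal/mol: they differ by the correction, -6.1 kcal/mol. 69 steps counted for the class: a median correction of -5.8 kcal/mol, four in five between -6.5 kcal/mol and -4.4 kcal/mol; this step's correction lies inside that range. An estimate for a further step of the class: its electronic barrier with 5.8 kcal/mol taken off, give or take 1.4 kcal/mol; at least four counted steps in five bear that out. What the median correction gives here, 74.9 kcal/mol, misses the computed 74.6 kcal/mol by 0.3 kcal/mol: inside the margin. B3LYP-D3(BJ)/def2-SVP puts this step's electronic barrier too low: on the same geometries ωB97M-V/def2-TZVP gives 89.2 kcal/mol.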